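As drawn in `Fc1ccccc1[C:9]#[CH:7].C[S:6][OH:5]>>C[S@:6]([C:9](c1ccccc1F)=[CH2:7])=[O:5]`, C9 is the internal alkyne carbon and carries a benzene ring, whose fluorine stands on the ring carbon next to the one joined to C9; C7 is the terminal alkyne carbon and carries a single hydrogen of its own. This molecule is ortho-fluorophenylethyne, a terminal alkyne. Its partner is methanesulfenic acid, in which S6 bears a methyl group and O5, and O5 bears H5. The O5-H5 bond breaks and H5 moves to C7, where C7-H5 forms; in the same step S6 attaches to C9 and C9-S6 forms. C7-C9, a triple bond in the alkyne, is a double bond in the product. In that product C9 bears the sulfur beside its aryl ring, C7 is a methylene end that holds the former H5, and S6 is a sulfoxide sulfur, drawn with a double bond to O5 and with a defined configuration.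

This reaction's class has a card (a summary in numbers, counted over reactions of one class), which rests on 37 reactions of our own computing; each is, as drawn, a syn addition of a sulfenic acid to an alkyne over five centres, giving the vinyl sulfoxide; all of them pair ethyne with a sulfenic acid, or a terminal alkyne with methanesulfenic acid or another sulfenic acid; their size: 10 to 16 non-hydrogen atoms in all. Among the card's reactions the group on the triple bond and the group on the sulfur of a sulfenic acid change. A barrier counts from the separated molecules; all energies are electronic, at ωB97M-V/def2-TZVP//B3LYP-D3(BJ)/def2-SVP in the gas phase. With 13.1 kcal/mol as their median, eight of ten of the card's barriers fall between 11.6 kcal/mol and 16.1 kcal/mol. For a member left out, the estimate by the others' median lies 1.6 kcal/mol from its calculated barrier on the mean; it comes within two kcal/mol for 73% of the members. This reaction's own estimate, made without it, is 13.1 kcal/mol. The calculation on this reaction itself puts the barrier at 12.9 kcal/mol. This reaction's barrier falls inside the span of eight of ten of the card's barriers. The estimate came out 0.2 kcal/mol too high, a miss smaller than the card's mean error of 1.6 kcal/mol. At the saddle point, C7-H5 spans 1.38 Å to 1.49 Å over the card's middle eight tenths, is estimated at 1.44 Å and calculated at 1.41 Å; C9-S6 spans 2.36 Å to 2.46 Å over the card's middle eight tenths, is estimated at 2.39 Å and calculated at 2.45 Å; O5-H5 spans 1.13 Å to 1.21 Å over the card's middle eight tenths, is estimated at 1.17 Å and calculated at 1.18 Å.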